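The question is which bonds change in `C=[C:6](C)[CH2:9][C:1](ON)=[O:4]>>C=[C:6](C)[O:4][C:1](ON)=[CH2:9]`, and how the barrier of this step stands between two kinds of calculation. C6-O4 has to be made and C6-C9 has to be broken, both in the same step. A class means here the same pattern of bonds that form, break or change their order, between the same elements; its members are steps of two public data sets, computed anew. The reactant is an open chain with no ring, and it is neutral, as is the product, its isomer. C1 is a carbonyl carbon: it carries O4 as its doubly bonded oxygen, the methylene carbon C9, and a second oxygen, which bears an amino group through an oxygen-nitrogen bond. C9 carries two hydrogens and links C1 to C6. C6 is an alkene carbon: besides C9 it carries a methyl group and, through a carbon-carbon double bond, a terminal methylene group. O4 stands three bonds from C6, along the chain C6, C9, C1, O4. These are the four reacting atoms, and at the saddle point they form a ring of four atoms. The methyl group, the terminal methylene group on C6 and the aminooxy group on C1 are drawn unchanged on both sides of the reaction. In the product `C=[C:6](C)[O:4][C:1](=[CH2:9])ON`, the new C6-O4 bond makes O4 an oxygen bridge between C6 and C1. C1-O4 drops to a single bond, and C1-C9 rises to a double bond. C9 is now a terminal methylene carbon on C1, and C6 bears O4 where it bore C9. Gas phase, electronic energies, barriers from the minimum at the reactant end of the path; the geometries come from B3LYP-D3(BJ)/def2-SVP. The barrier of this step: 90.6 kcal/mol at M06-2X/def2-TZVP; 89.3 kcal/mol at ωB97M-V/def2-TZVP; the move, -1.3 kcal/mol. Of its class 241 steps are computed alike: for them that move has a median of -0.4 kcal/mol, and eight of ten lie between -1.3 kcal/mol and +0.7 kcal/mol: this step lies at the lower edge of that span. A small median move, -0.4 kcal/mol: what counts on a next step of this class computed alike is the allowance, 1.1 kcal/mol around the barrier at M06-2X/def2-TZVP with the median added: it held in eight of ten or more of these steps. On this step itself 90.6 kcal/mol with the median added gives 90.2 kcal/mol, 0.9 kcal/mol from the 89.3 kcal/mol at ωB97M-V/def2-TZVP: within that allowance; taken as it is, the barrier at M06-2X/def2-TZVP misses that at ωB97M-V/def2-TZVP by 1.3 kcal/mol; this step is itself among the 241 steps counted.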